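How high is the barrier of this step, and how far does that number depend on the way it is calculated?

Start with the groups that sit on the reacting atoms in the reaction as drawn: `FC(F)(F)[C@H:7]([CH:6]=[CH2:8])[O:2][C:9](C(F)(F)F)=[NH:5]>>FC(F)(F)/[CH:7]=[CH:6]\[CH2:8][NH:5][C:9](C(F)(F)F)=[O:2]`. The step drawn here, read from left to right, is a [3,3]-sigmatropic rearrangement of an allylic imidate to an amide (the Overman type).

In the reactant, C7 is a stereocentre. It carries a hydrogen, a trifluoromethyl group, the oxygen O2 and a vinyl group made of C6 and C8. C6 bears one hydrogen, and C8, the methylene end of the vinyl group, bears two. O2 links C7 to C9. C9 carries a second trifluoromethyl group and a double bond to N5, and N5 bears one hydrogen. The reacting atoms thus make up an open chain that runs N5, C9, O2, C7, C6, C8, with a double bond at each end of it.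

One bond forms and one breaks. N5-C8 forms, joining the nitrogen to the methylene end, and O2-C7 breaks, parting the oxygen from the carbon with the trifluoromethyl group. The four others change order: C9-O2 rises to a double bond, C7-C6 rises to a double bond, N5-C9 drops to a single bond, and C6-C8 drops to a single bond. At the saddle point the reacting atoms form a ring of six atoms, a chair.

The product is new in two places: an amide, in which C9 bears the carbonyl oxygen O2 and N5 bears C8, and an alkene between C7 and C6, drawn Z, in which C7 has ceased to be a stereocentre.

Barriers from the reactant at its lowest located minimum, in electronic energy, in the gas phase, on geometries optimised at B3LYP-D3(BJ)/def2-SVP. 42.5 kcal/mol at M06-2X/def2-TZVP, 41.4 kcal/mol at ωB97M-V/def2-TZVP: this step's barrier moves by -1.1 kcal/mol between the two. That move has a median of -2.1 kcal/mol in its class (85 steps computed alike) and runs from -3.0 kcal/mol to -1.4 kcal/mol in eight of ten: this step lies over the upper end of that span. The barrier at M06-2X/def2-TZVP with the class's median added came within 0.9 kcal/mol of the barrier at ωB97M-V/def2-TZVP in eight of ten or more of these steps: allow for as much on a next step of the class. Held against this step: the sum, 40.4 kcal/mol, lies 1.0 kcal/mol from the barrier at ωB97M-V/def2-TZVP, 41.4 kcal/mol: outside the allowance.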